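Take `COc1ccc(S(=O)(=O)[NH:9][c:4]2ccc[n:7][c:5]2-[c:3]2[c:2]([O:6]C)ccc[c:8]2[O:1]C)cc1`, molecule A. Walking from the methoxy group at the far left, the path crosses a benzene ring to a sulfonyl group, whose nitrogen carries H9 and joins C4 of a pyridine ring. C5 of that pyridine ring bonds to C3 of a second benzene ring, and this bond, C5-C3, is the axis. In each the step is a turn around the bond between two aromatic rings, by way of the flat form. Around C5-C3 of molecule A, C4 bears a nitrogen substituent, N7 is bare, C8 bears a methoxy group and C2 bears a methoxy group. The energies and structures were computed with the neural network potential OrbMol v2.

Next comes `COC[CH2:12][n:13]1c(S)n[n:17][c:11]1-[c:10]1[c:15](NCCC(C)(C)C)c2cccc(C(F)(F)F)c2n[cH:16]1`, molecule B. From its methoxy end, a chain of carbons carrying H12 reaches N13 of a triazole ring that also holds a thiol group. C11 of that triazole ring bonds to C10 of a quinoline ring, whose outer benzene ring holds a trifluoromethyl group, and C11-C10 is the axis. Next to the axis of molecule B, N17 is bare, N13 bears a methylene carbon, C16 bears a hydrogen and C15 bears a nitrogen substituent.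

The last is `CN1CC[N:22]([c:24]2ccc(N(C)CCNc3ccc([N+](=O)[O-])c(N)n3)[n:23][c:25]2-[c:18]2[c:19](Cl)cc(Cl)c[cH:21]2)C(=O)C1`, molecule C. At its end, a methyl group sits on a piperazinone ring, whose other nitrogen, N22, joins a pyridine ring. From that pyridine ring a chain with nitrogens in it runs out to a second pyridine ring, which holds amino and nitro groups. C25 of the first pyridine ring bonds to C18 of a dichlorobenzene ring, and C25-C18 is the axis. Of the four atoms beside the axis of molecule C, N23 is bare, C24 bears a nitrogen substituent, C21 bears a hydrogen and C19 bears a chlorine.

How do the barriers of these molecules rank? The geometry comes first, then the energies.

In the flat form of molecule A C4 lines up with C2, and N7 with C8. Before the turn the angle between the two ring planes of molecule A is about 60°, at the transition state 7°, after the turn about 60°. In this molecule, H9 sits on the sulfonamide nitrogen, while O1 and O6 are the methoxy oxygens of the ring across the axis. H9···O1 of molecule A moves from 2.1 Å through 5.3 Å at the saddle point to 4.5 Å. H9···O6 of molecule A reads 1.7 Å in the transition structure, against 4.5 Å before the turn and 2.1 Å after the turn. One way over the top was found in each molecule, and others may exist.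

At the transition state N13 of molecule B faces C16 and N17 faces C15. Before the turn the angle between the two ring planes of molecule B is about 40°, at the transition state 2°, after the turn about 35°. Here H12 belongs to the chain and H16 to the quinoline ring. On the edge where N13 of molecule B faces C16, the closest contact at the transition state is H12···H16 at 1.86 Å. The potential approximates ωB97M-V with def2-TZVPD.

Going through the plane brings C24 of molecule C past C21 and N23 past C19. The twist of one ring against the other of molecule C is about 70° before the turn, 6° in the transition state and about 60° after the turn. At the transition state, where C24 of molecule C meets C21, N22···H21 is down to 2.07 Å. N22-C24 of molecule C turns as well on the way. The scale is gas-phase electronic energy, from the first minimum.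

The computed values give a 24.1 kcal/mol barrier for molecule A and a 3.5 kcal/mol barrier for molecule B. Completing the set is a 10.1 kcal/mol barrier for molecule C. One starting conformer of each molecule was followed. End minus start of molecule A comes to 0.0 kcal/mol, and the two count as level, and the end of molecule B lies 1.0 kcal/mol above the start. From the lowest barrier to the highest the order is molecule B, molecule C, molecule A. Counted from the start, the final form of molecule C is 1.3 kcal/mol higher. These molecules differ in more than the groups next to the axis.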